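Exam question: for the cycloaddition of `CC(=O)C=[N+]=[N-]` to `C#CCC(=O)OCC`, how high are the barriers of the two possible orientations, and where do their transition states differ?

Start with the groups on the reacting atoms, as drawn in `CC(=O)[CH:1]=[N+:4]=[N-:6]` and `CCOC(=O)C[C:2]#[CH:5]`. In the first molecule the acetyl group sits on C1, the carbon end of the diazo unit; C1 is bonded to N4, and N4 to the terminal N6, which bears no group. In the second molecule C2 and C5 are the two alkyne carbons. C2 bears a methylene group that leads on to the ester group, and C5 bears a hydrogen atom.

The fork lies in which alkyne carbon meets which end of the diazo unit. The substituted carbon at carbon path is drawn as `CC(=O)[CH:1]=[N+:4]=[N-:6].CCOC(=O)C[C:2]#[CH:5]>>CCOC(=O)C[C:2]1=[CH:5][N:6]=[N:4][C@H:1]1C(C)=O`: C1-C2 forms and N6-C5 forms. The substituted carbon at nitrogen path is drawn as `CC(=O)[CH:1]=[N+:4]=[N-:6].CCOC(=O)C[C:2]#[CH:5]>>CCOC(=O)C[C:2]1=[CH:5][C@@H:1](C(C)=O)[N:4]=[N:6]1`: here C1-C5 forms and N6-C2 forms. Two bonds form on each path, and a ring of five atoms closes from C1, N4, N6 and the two alkyne carbons. In either ring C1-N4 drops to a single bond, C2-C5 drops from a triple to a double bond, and C1 keeps the acetyl group. In the ring of the first path C1 stands next to C2, which carries the side chain; in the ring of the second C1 stands next to C5, and C2 stands next to N6.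

From the structures the forecaster reasoned that the carbon end of the diazo unit would dominate the bonding interaction. It argued that C1 would seek the alkyne carbon with the larger orbital coefficient, and that this would be C5. Bonding C1 to C2 would place two substituents side by side in the forming ring. Bonding N6 to C2 should keep those groups apart. The forecaster expected that the substituted carbon at nitrogen path would have the lower barrier.

Unless something else is named, barriers are counted from the separated molecules and given in electronic energy, in the gas phase, at ωB97M-V/def2-TZVP//B3LYP-D3(BJ)/def2-SVP. The blind forecast that the substituted carbon at nitrogen path would have the lower barrier does not hold: the barrier in electronic energy above the separated molecules at ωB97M-V/def2-TZVP//B3LYP-D3(BJ)/def2-SVP in the gas phase on the substituted carbon at nitrogen path, 15.4 kcal/mol, and that on the substituted carbon at carbon path, 16.0 kcal/mol, are about the same.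

Next come the two saddle points. In each the reacting atoms form a ring of five atoms, and the carbonyl group on C1 is s-trans, with its oxygen on the side of its bond to C1 away from the double bond C1-N4. The calculation finds lengths of 2.25 Å for C1-C2 and 2.20 Å for N6-C5 at the transition state of the substituted carbon at carbon path, and lengths of 2.19 Å for C1-C5 and 2.27 Å for N6-C2 at the transition state of the substituted carbon at nitrogen path. The charges are IAO charges and the bond orders are of Wiberg's kind, in the IAO basis, at B3LYP-D3(BJ)/def2-SVP. As for progress, C1-C2 and N6-C5 are about equally far along at the transition state of the substituted carbon at carbon path. Along the reaction coordinate, the transition state is early in both paths.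

Placed beside each other, the barrier in electronic energy above the separated molecules at ωB97M-V/def2-TZVP//B3LYP-D3(BJ)/def2-SVP in the gas phase of the substituted carbon at carbon path and that of the substituted carbon at nitrogen path lie 0.6 kcal/mol apart, which counts as about the same. The substituted carbon at nitrogen path and the substituted carbon at carbon path lie too close to name a winner.

Now the charges at the saddle points. The two paths are about the same in the charge on C1 and the charge on N6, all at the transition state. For the alkyne carbons the optimised structure has -0.24 e on C5 at the transition state of the substituted carbon at carbon path and -0.04 e on C2. Its rival has -0.22 e on C5 at the transition state of the substituted carbon at nitrogen path and -0.05 e on C2.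

For the finished rings, the reaction energy in electronic energy between the separate, relaxed molecules of the two sides at ωB97M-V/def2-TZVP//B3LYP-D3(BJ)/def2-SVP in the gas phase on the substituted carbon at nitrogen path, -52.3 kcal/mol, and that on the substituted carbon at carbon path, -53.2 kcal/mol, are about the same. The barrier in electronic energy above the separated molecules at B3LYP-D3(BJ)/def2-SVP in the gas phase on the substituted carbon at nitrogen path, 11.2 kcal/mol, and that on the substituted carbon at carbon path, 10.9 kcal/mol, are about the same.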